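On seeing the structures, the forecaster thought of a cyclic transfer of two hydrogen atoms in a single motion. The reaction is `C[CH:4]=[CH2:8].N/[CH:7]=[N:6]/[H]>>C[CH2:4][CH3:8].N[C:7]#[N:6]`, and partner A is `[H]/[N:6]=[CH:7]/N`, which bears H7, H6, N6 and C7, and partner B is `[CH2:8]=[CH:4]C`, which bears C4 and C8. As drawn, H6 leaves N6 for the internal carbon C4, and H7 leaves C7 for the terminal carbon C8. The bonds C4-H6 and C8-H7 form, and the bonds H6-N6 and H7-C7 break. The six reacting atoms make up one ring at the transition state.

The forecaster reasoned that such a ring would need neither charge separation nor a radical pair, and that the barrier should for this reason stay clear of the extreme. It expected the amino group on C7 to support the developing triple bond, so that the step should release energy. The forecaster argued that the bond from the imine carbon to its hydrogen would cost more to break than the one from nitrogen to hydrogen, and that the donor should for this reason be a poorer reductant than a diazene-type one. From these two considerations the forecaster inferred its value for the barrier. For H6 the forecaster pictured a hydrogen roughly midway between N6 and C4, with the forming bond expected to be somewhat the longer of the two. The forecaster judged that the release of energy and the amount of bond reorganisation would balance, and that the geometry should be neither early nor late.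

The calculation can be taken up at the geometry of the saddle point, beginning with the hydrogen on nitrogen. The calculation gives H6-N6 measuring 1.02 Å at the reactant end of the path and H6-N6 measuring 1.29 Å at the transition state. On this length, the forecast of 1.28 Å for H6-N6 came out 0.01 Å too short, which counts as a hit. At the other end of the same transfer the calculation gives C4-H6 measuring 1.35 Å. On this length, the forecast of 1.42 Å for C4-H6 came out 0.07 Å too long, which counts as a hit. The second hydrogen is described by H7-C7 measuring 1.38 Å and C8-H7 measuring 1.36 Å.

How far the bonds have come is a matter of bond orders; the bond orders are of Wiberg's kind, in the IAO basis and the charges are IAO charges, at B3LYP-D3(BJ)/def2-SVP. By this count, H6-N6 stands at 48% of its change in bond order at the transition state, and C4-H6 stands at 45% of its change in bond order. For the other hydrogen, H7-C7 and C8-H7 are about equally far along at the transition state. Over the ring, the four forming and breaking bonds have made 50% of their change in bond order on average at the transition state, and the calculation gives a synchronicity of 0.96 at the transition state. On the position of the saddle point, the blind forecast that the transition state would be central holds: the saddle point is central.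

The energies remain, and here energies are given in electronic energy at M06-2X/def2-TZVP//B3LYP-D3(BJ)/def2-SVP in the gas phase, unless something else is named, and a barrier is counted from the separated molecules. For the step as written the calculation gives a -9.4 kcal/mol reaction energy in electronic energy between the separate, relaxed molecules of the two sides at M06-2X/def2-TZVP//B3LYP-D3(BJ)/def2-SVP in the gas phase. Reaching the saddle-point geometry takes 51.2 kcal/mol of electronic energy to distort partner A into its transition-state shape at B3LYP-D3(BJ)/def2-SVP in the gas phase. It also takes 18.1 kcal/mol of electronic energy to distort partner B into its transition-state shape at B3LYP-D3(BJ)/def2-SVP in the gas phase. Set against these costs is an electronic interaction energy of -33.9 kcal/mol between the two distorted partners at the transition state at B3LYP-D3(BJ)/def2-SVP in the gas phase. For the height of the saddle point the calculation gives a barrier in electronic energy above the separated molecules at M06-2X/def2-TZVP//B3LYP-D3(BJ)/def2-SVP in the gas phase that comes to 44.3 kcal/mol. On this height, the blind forecast of 36.0 kcal/mol for the barrier in electronic energy above the separated molecules at M06-2X/def2-TZVP//B3LYP-D3(BJ)/def2-SVP in the gas phase came out 8.3 kcal/mol too low.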